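From the reaction `C(#Cc1c[n:1]cc(C#Cc2nc(C)sc2)c1)CO.c1c(ccc([CH2:2][Br:6])c1)F>>[n+:1]1(cc(cc(C#CCO)c1)C#Cc1csc(C)n1)[CH2:2]c1ccc(cc1)F.[Br-:6]` the forecaster inferred that two neutral molecules would give a cation and an anion, so that charge would have to separate at the saddle point. The drawing shows an SN2 attack on an alkyl halide by a pyridine-type nitrogen. In the substrate, N1 belongs to a six-membered ring with two alkynyl arms; one arm ends in a thiazole ring and the other in a hydroxymethyl group. In the fluorobenzyl bromide, C2 links the fluorinated ring to Br6. N1-C2 forms and C2-Br6 breaks, and the product is a ring cation with a positive N1, beside bromide.

The forecaster expected this separation of charge to raise the barrier. The two alkynyl arms were expected to make N1 a slightly weaker nucleophile, while the forecaster argued that the conjugated framework could spread the positive charge. The forecaster judged the benzylic carbon C2 to be activated by its ring. Bromide should be a good leaving group. The forecaster expected only a small free-energy correction. The geometry should be late. The forecaster reasoned that C2-Br6 would have to stretch far beyond its normal length to reach an ion-pair-like region. The forming N1-C2 bond was thought to be fairly advanced at the saddle point. It should also remain noticeably longer than in the product.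

Both energies and geometries stem from a neural network potential named OrbMol v2. Gas-phase free energy (low modes after Grimme, 1 atm and 298 K) is meant, measured from the two partners' complex, save where noted. The computed step has a barrier of 33.7 kcal/mol, and the blind forecast of 22.0 kcal/mol for the barrier proved 11.7 kcal/mol too low. The path was traced from a single starting conformer.

Now the transition state itself. GFN2-xTB provided charges and Wiberg bond orders. The two changing bonds appear as N1-C2 with a bond order of 0.39 at the saddle and C2-Br6 with a bond order of 0.42. The angle at C2 comes out with N1-C2-Br6 at 164° at the saddle point.

On the bromine side, the calculation places C2-Br6 measuring 1.96 Å in the path's first minimum. Next comes C2-Br6 measuring 2.60 Å in the transition structure, and the forecast of 2.55 Å for C2-Br6 lay 0.05 Å too short. The nitrogen side of the optimised structures has an N1-C2 separation of 1.50 Å in the path's last minimum. Opposite that value stands N1-C2 measuring 1.92 Å at the saddle, and the guess of 2.03 Å for N1-C2 lay 0.11 Å too long. The potential was trained to match ωB97M-V with def2-TZVPD.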